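In `COC(=O)[c:2]1[cH:4][cH:6]oc(=O)[cH:3]1.CC(=O)[C:8]#[CH:1]>>COC(=O)[C:2]1=[CH:4][C@@H:6]2OC(=O)[C@H:3]1[CH:1]=[C:8]2C(C)=O`, which bonds change between which atoms, what does each reacting atom carry, and how high is the barrier of the step?

As drawn, from left to right, this step is a Diels-Alder reaction of a 2-pyrone with an alkyne.

Two bonds have to be made, C3-C1 and C6-C8, and the drawn structures show none that has to break. Four further bonds keep their atoms and change order. In the pyrone, C3-C2 drops to a single bond, C4-C6 drops to a single bond, and C2-C4 rises to a double bond. In the alkyne, the triple bond C1-C8 drops to a double bond.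

The pyrone is a six-membered ring of C2, C4, C6, the ring oxygen, the carbonyl carbon and C3. Its four reacting carbons form the chain C3, C2, C4, C6, and the two ends of this chain, C3 and C6, take the new bonds. C3 bears a hydrogen and is bonded to the carbonyl carbon of the lactone. C6 bears a hydrogen and is bonded to the ring oxygen. C2 carries the methyl ester group and C4 a hydrogen. In the alkyne, the terminal carbon C1 bears a hydrogen and C8 bears the acetyl group. The new bonds pair C1 with C3, and C8 with C6, the pyrone carbon next to the ring oxygen.

The product holds a new six-membered carbon ring of C3, C2, C4, C6, C8 and C1, and the lactone unit of oxygen and carbonyl carbon spans it between C3 and C6. These two atoms are now bridgeheads, each with one hydrogen and four single bonds.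

Electronic energies in the gas phase, barriers from the separated molecules; both levels on geometries from B3LYP-D3(BJ)/def2-SVP.

Between M06-2X/def2-TZVP and ωB97M-V/def2-TZVP this step's barrier moves by -0.3 kcal/mol: from 17.8 kcal/mol to 17.5 kcal/mol.

Eight of ten of the 77 steps of its class computed alike show a move between -0.9 kcal/mol and +0.1 kcal/mol, with a median of -0.6 kcal/mol: this step lies inside that span.

Add the class's median to a barrier at M06-2X/def2-TZVP: in eight of ten or more of these steps the sum lay within 0.7 kcal/mol of the barrier at ωB97M-V/def2-TZVP; on a next step of the class allow for as much.

This step's own sum, 17.2 kcal/mol, misses its barrier at ωB97M-V/def2-TZVP by 0.3 kcal/mol: within the allowance; without the median added the miss is 0.3 kcal/mol; this step is one of the 77 steps counted.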